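Which bonds change in `C[C:9]([CH3:1])=[CH:7]/[CH:3]=[N:4]/CC#N>>C[C:9](=[CH2:1])/[CH:7]=[CH:3]\[NH:4]CC#N`, and how high is the barrier of this step?

The bond H1-N4 has to be made and the bond H1-C1 has to be broken. As drawn, from left to right, this step is a [1,5] sigmatropic shift of hydrogen from a methyl group, cis to the imine carbon and facing the lone pair of nitrogen, to the nitrogen of a 1-azadiene, giving a dienamine. The reactant `C[C:9]([CH3:1])=[CH:7]/[CH:3]=[N:4]/CC#N` carries two methyl groups on C9, and C1 is the carbon of the methyl group that bears H1. C9 is doubly bonded to C7, C7 is singly bonded to C3, and C3 is doubly bonded to N4, which also bears a cyanomethyl group. The product is `[CH2:1]=[C:9](C)/[CH:7]=[CH:3]\[NH:4]CC#N`. In it, C1-C9 rises to a double bond and C7-C3 rises to a double bond, while C9-C7 drops to a single bond and C3-N4 drops to a single bond. C1 is now a methylene end, and N4 now bears the former H1. The new C7-C3 double bond is drawn with C9 and N4 cis.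

Barriers from the reactant at its lowest located minimum, in electronic energy, in the gas phase, on geometries optimised at B3LYP-D3(BJ)/def2-SVP. This step's barrier is 26.8 kcal/mol at B3LYP-D3(BJ)/def2-SVP and 30.3 kcal/mol at ωB97M-V/def2-TZVP: it moves by +3.5 kcal/mol. The median move among 193 steps of its class computed alike is +4.1 kcal/mol; eight of ten are found in the span from +3.4 kcal/mol to +4.7 kcal/mol: this step lies inside that span. For a next step computed alike expect the barrier at ωB97M-V/def2-TZVP within 0.7 kcal/mol of its barrier at B3LYP-D3(BJ)/def2-SVP plus the class's median: eight of ten or more of the steps counted came within the allowance. The bare distance between this step's two barriers is 3.5 kcal/mol; the median puts the sum at 30.9 kcal/mol, a distance of 0.6 kcal/mol: within the allowance. This step is itself among the 193 steps counted.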